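How far does the barrier of this boryl step depend on the calculation, and what should I allow for on a next step of its kind?

Let us take it from the groups as drawn in `CO[B:9](OC)[C@@H:6]1[CH:5]=[CH:1][CH:2]=[C:4]1C(F)F>>CO[B:9](OC)[C@H:5]1[CH:6]=[C:4](C(F)F)[CH:2]=[CH:1]1`. The reactant has a five-membered carbon ring. C6 is its one saturated ring atom: it bears a hydrogen and, through B9, a boron with two methoxy groups. Next to C6 in the ring stand C4, which carries the difluoromethyl group, and C5, which carries a hydrogen.

The step drawn here, read from left to right, is a [1,5]-sigmatropic shift of a boryl group around a cyclopentadiene ring.

The two ring double bonds of the reactant are C5-C1 and C2-C4. B9-C6 breaks and B9-C5 forms, which takes the boron to the ring neighbour with the hydrogen. C6-C4 rises to a double bond, and C1-C2 rises to a double bond. C5-C1 drops to a single bond, and C2-C4 drops to a single bond. In the product, C5 is the saturated ring atom, with a hydrogen and the boron on it, and C6 keeps its hydrogen as a doubly bonded ring carbon.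

Barriers from the reactant at its lowest located minimum, in electronic energy, in the gas phase, on geometries optimised at B3LYP-D3(BJ)/def2-SVP. From M06-2X/def2-TZVP to ωB97M-V/def2-TZVP this step's barrier goes from 15.5 kcal/mol to 16.4 kcal/mol: by +0.9 kcal/mol. Eight of ten of the 92 steps of its class computed alike show a move between +0.1 kcal/mol and +1.4 kcal/mol, with a median of +0.9 kcal/mol: this step lies inside that span. The barrier at ωB97M-V/def2-TZVP of a next step computed alike is estimated by its barrier at M06-2X/def2-TZVP with the class's median added, give or take 0.8 kcal/mol: among the steps counted the allowance covered eight of ten or more. Taken as it is, this step's barrier at M06-2X/def2-TZVP misses the one at ωB97M-V/def2-TZVP by 0.9 kcal/mol; the sum with the median is 16.4 kcal/mol, 0.0 kcal/mol the distance left: within the allowance. This step belongs to the 92 steps counted.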